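`CC(=O)N(C)c1cccc[c:8]1[N+:5]#[C-:4]>>CC(=O)N(C)c1cccc[c:8]1[C:4]#[N:5]`

`c1ccc(-c2cccc[c:8]2[N+:5]#[C-:4])cc1>>c1ccc(-c2cccc[c:8]2[C:4]#[N:5])cc1`

As drawn, from left to right, either reaction is a rearrangement of an isocyanide to a nitrile.

Same in both: a benzene ring with an isocyanide group on it, attached through its nitrogen, and the same labels on the reacting atoms. C8 is the ring carbon that holds this group, N5 is the isocyanide nitrogen with a formal plus charge, and C4 is the terminal carbon with a formal minus charge. The bond changes are shared as well: C8-C4 forms and C8-N5 breaks. C4 and N5 stay triply bonded to each other as drawn, and the products carry no formal charges.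

What differs is one group, on the ring carbon next to C8. In the acetyl(methyl)amino member it is a nitrogen bearing a methyl and an acetyl, bonded to the ring through that nitrogen. In the phenyl member it is a second benzene ring, bonded through one of its carbons. Neither group sits on an atom that gains or loses a bond. The acetyl(methyl)amino member gives a benzonitrile with the acetyl(methyl)amino group beside the cyano group; the phenyl member gives a biphenyl with the cyano group on the ring carbon next to the link between the two rings.

Two barriers that lie 1.0 kcal/mol or less apart count as too close to call; the barriers are given in electronic energy, in the gas phase; either member's barrier starts from the reactant at its lowest located minimum; no structure is optimised anew for either level: the geometries are those of B3LYP-D3(BJ)/def2-SVP.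

At B3LYP-D3(BJ)/def2-SVP the calculation gives 41.1 kcal/mol for the acetyl(methyl)amino member and 42.2 kcal/mol for the phenyl member: the two lie 1.1 kcal/mol apart, and the acetyl(methyl)amino member has the lower barrier.

At B3LYP-D3(BJ)/def2-TZVP one finds a barrier of 38.9 kcal/mol for the acetyl(methyl)amino member and of 39.7 kcal/mol for the phenyl member: the two lie 0.8 kcal/mol apart, too close to call.

The barriers move by -2.2 kcal/mol for the acetyl(methyl)amino member and by -2.5 kcal/mol for the phenyl member between B3LYP-D3(BJ)/def2-SVP and B3LYP-D3(BJ)/def2-TZVP; the gap between the two, counted as the phenyl member's barrier less the acetyl(methyl)amino member's, changes from +1.1 kcal/mol to +0.8 kcal/mol, by 0.3 kcal/mol.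

Taking the counted pairs of the class together, 134 pairs of 132 reactions, the same change of level moves a barrier by 2.8 kcal/mol in the median and a pair's gap by 0.1 kcal/mol, sizes without sign; eight of ten gaps move by 0.2 kcal/mol or less; of the 17 pairs whose gap is called at B3LYP-D3(BJ)/def2-SVP, the order at B3LYP-D3(BJ)/def2-TZVP is the same in 12, the reverse in none and too close to call in 5; this pair is one of those counted.

If a further pair of this class is in question, carry the gap over from B3LYP-D3(BJ)/def2-SVP to B3LYP-D3(BJ)/def2-TZVP unchanged and allow 0.2 kcal/mol, which covers eight cases of ten; against a gap's 0.1 kcal/mol, a barrier's own median move is 2.8 kcal/mol: twice as much or more; these numbers leave aside how near either level comes to the truth.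

This pair's gap moves by 0.3 kcal/mol, beyond the allowance of 0.2 kcal/mol; the pair's order, called at B3LYP-D3(BJ)/def2-SVP, comes too close to call at B3LYP-D3(BJ)/def2-TZVP.

How often such an estimate holds was counted on some computed cases of the class; for further cases it may hold less often.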